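My notes quote several barriers for one saddle point, so which of them is the barrier?

Let us take a real step and begin with the structures, before any energy comes in: `CC[CH:7]=[N+:9]=[N-:6].C[C:3](C)=[N:8]CC#N>>CC[C@@H:7]1[N:9]=[N:6][N:8](CC#N)[C:3]1(C)C`. In the left-hand molecule, C7 carries an ethyl group and one hydrogen. It is bonded to N9, which bears the formal plus charge, and N6 stands at the end of the chain with the formal minus charge. In the right-hand molecule, C3 carries two methyl groups, and its partner in the double bond, N8, carries a methylene group that bears the cyano group. Two new bonds are drawn: C7-C3 forms and N6-N8 forms. C7-N9 drops to a single bond, and C3-N8 drops to a single bond. The product has a five-membered ring made of C7, N9, N6, N8 and C3.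

The step drawn here, read from left to right, is a 1,3-dipolar cycloaddition of a diazo compound to an imine.

That leaves two questions for us. How high is the saddle point on the way to this ring? And does its height stay the same when the energy is evaluated another way?

Any height needs a stated convention, and here it is this: energies are given in electronic energy at ωB97M-V/def2-TZVP//B3LYP-D3(BJ)/def2-SVP in the gas phase, unless something else is named, and a barrier is counted from the separated molecules. For this saddle point the calculation finds a barrier in electronic energy above the separated molecules at ωB97M-V/def2-TZVP//B3LYP-D3(BJ)/def2-SVP in the gas phase that comes to 15.9 kcal/mol.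

Now hold the structures still and change only the way the energy is evaluated. On the geometries optimised at B3LYP-D3(BJ)/def2-SVP, the saddle point's and those of the minima on both sides, the barrier in electronic energy above the separated molecules in the gas phase comes to 11.7 kcal/mol at B3LYP-D3(BJ)/def2-SVP, 14.7 kcal/mol at M06-2X/6-311+G(d,p), 12.7 kcal/mol at M06-2X/6-31G(d) and 15.9 kcal/mol at ωB97M-V/def2-TZVP. All of these numbers belong to one and the same saddle point.

Each one can also be set against the level that produced the geometries. Going from B3LYP-D3(BJ)/def2-SVP to M06-2X/6-311+G(d,p)//B3LYP-D3(BJ)/def2-SVP, in electronic energy in the gas phase, raises the barrier, counted from the separated molecules, by 3.0 kcal/mol. In the other pairing, going from B3LYP-D3(BJ)/def2-SVP to M06-2X/6-31G(d)//B3LYP-D3(BJ)/def2-SVP, in electronic energy in the gas phase, moves the barrier, counted from the separated molecules, by 1.0 kcal/mol, which counts as about the same.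

Finally, where does the path lead once the ring `CC[C@@H]1N=NN(CC#N)C1(C)C` has closed? The step has a -19.4 kcal/mol reaction energy in electronic energy between the minima at the two ends of the path at B3LYP-D3(BJ)/def2-SVP in the gas phase. It also has a -23.6 kcal/mol reaction energy in electronic energy between the minima at the two ends of the path at ωB97M-V/def2-TZVP//B3LYP-D3(BJ)/def2-SVP in the gas phase.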